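`[N-:6]=[N+:3]=[O:5].C/[CH:2]=[CH:1]\CC#N>>C[C@H:2]1[O:5][N:3]=[N:6][C@H:1]1CC#N`

`[N-:6]=[N+:3]=[O:5].C/[CH:2]=[CH:1]\[N+](=O)[O-]>>C[C@H:2]1[O:5][N:3]=[N:6][C@H:1]1[N+](=O)[O-]`

As drawn, from left to right, either reaction is a 1,3-dipolar cycloaddition of nitrous oxide to an alkene.

The cyanomethyl member and the nitro member share the same nitrous oxide, a three-atom chain N6, N3, O5 with a formal negative charge on N6 and a formal positive charge on N3. They also share the methyl group on C2 of the alkene, whose carbons C1 and C2 are joined by a double bond. Two bonds form in each reaction: O5-C2 and N6-C1. No bond breaks. C2-C1 drops to a single bond, and O5-N3 drops to a single bond. The one group that differs stands on C1, an atom that receives a new bond: the cyanomethyl member carries there a methylene unit bearing a cyano group, and the nitro member carries a nitro group attached through its nitrogen. Each product is a five-membered ring of O5, N3, N6, C1 and C2, with a double bond between N3 and N6, the methyl group on C2 and the varied group on C1.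

A barrier means, for both members, the height above the separated molecules; each structure is optimised at B3LYP-D3(BJ)/def2-SVP, and the harmonic frequencies are computed on it at the same level; a gap is called only where it is larger than 1.0 kcal/mol; every barrier below is computed at B3LYP-D3(BJ)/def2-SVP in the gas phase; a free energy here means 298.15 K and an ideal gas at 1 atm for every molecule; from two separated molecules a barrier in free energy also counts the free motion that is lost when the two move as one at the saddle point, which the electronic energy leaves out. In electronic energy one finds a barrier of 22.3 kcal/mol for the cyanomethyl member and of 25.4 kcal/mol for the nitro member, a gap of 3.1 kcal/mol with the cyanomethyl member as the lower. In free energy the barrier is 34.6 kcal/mol for the cyanomethyl member and 37.6 kcal/mol for the nitro member; the cyanomethyl member's is the lower by 3.0 kcal/mol. From electronic energy to free energy the cyanomethyl member's barrier moves by +12.3 kcal/mol and the nitro member's by +12.2 kcal/mol; taken as the nitro member's barrier less the cyanomethyl member's, the gap is +3.1 kcal/mol in electronic energy and +3.0 kcal/mol in free energy, a move of 0.1 kcal/mol. Among 214 counted pairs that 201 reactions of the class form, the sizes of the moves have these medians: 12.1 kcal/mol for a barrier, 0.3 kcal/mol for a gap; for eight of ten gaps the move is 0.7 kcal/mol or less; 120 of the pairs have a gap that is called in electronic energy: in free energy the order is kept in 103 of these, turned round in none and too close to call in 17; this pair is among those counted. As for a further pair of this class, the gap in free energy is estimated as the gap in electronic energy, plus or minus 0.7 kcal/mol in eight cases of ten; a barrier by itself moves by 12.1 kcal/mol in the median, at least twice as far as a gap (0.3 kcal/mol); how true the harmonic treatment is lies outside these numbers. Worked on this pair: a move of 0.1 kcal/mol, within the allowance of 0.7 kcal/mol; the pair's order holds: the cyanomethyl member has the lower barrier in electronic energy and in free energy.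

How often such an estimate holds was counted on some computed cases of the class; for further cases it may hold less often.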